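The bonds that have to be made in `CC(=O)[C:5]#[N+:2][N-:4]C.Fc1cc(F)cc([C:3]#[N:8])c1>>CC(=O)[c:5]1[n:2][n:4](C)[c:3](-c2cc(F)cc(F)c2)[n:8]1` are C5-N8 and N4-C3, and the bonds drawn triple on the left, C5-N2 and N8-C3, become ring bonds on the right with their atoms still joined. As drawn, from left to right, this step is a 1,3-dipolar cycloaddition of a nitrile imine to a cyano group. In the nitrile imine `C[N-:4][N+:2]#[C:5]C(C)=O` the atoms C5, N2 and N4 form an unbranched chain, with a formal positive charge on N2 and a formal negative charge on N4. C5 carries an acetyl group, attached through its carbonyl carbon, and N4 carries a methyl group. The partner `[N:8]#[C:3]c1cc(F)cc(F)c1` brings the cyano group C3-N8: C3 is attached to a phenyl ring, N8 has no substituent, and the phenyl ring bears two fluorine atoms, both meta to C3. As drawn, the carbon end of the chain meets the nitrogen of the cyano group, and the nitrogen end of the chain meets its carbon. The product `CC(=O)[c:5]1[n:8][c:3](-c2cc(F)cc(F)c2)[n:4](C)[n:2]1` holds a five-membered ring of two carbon and three nitrogen atoms and carries no formal charges. In it, C5 lies between N2 and N8, C3 lies between N8 and N4, and N4 is bonded to N2. Every structure stays as optimised in the gas phase; a solvent model changes the energy alone; the zero of every barrier is the separated molecules; one level serves throughout, B3LYP-D3(BJ)/def2-SVP, and the energies are electronic. For this step the calculation gives a barrier of 2.0 kcal/mol in the gas phase and of 6.3 kcal/mol in a conductor-like polarizable continuum model of acetonitrile; that makes a shift of +4.3 kcal/mol. Across the 48 steps counted in this class, a median shift of +3.7 kcal/mol is found, and a span of +2.2 kcal/mol to +4.7 kcal/mol for eight of ten; this step belongs to those counted and lies within that span. Turning to a further step of this class, its barrier in the gas phase plus 3.7 kcal/mol stands for the one in the conductor-like model of acetonitrile, the margin being 1.5 kcal/mol, the span's greatest distance from the median; what the margin covers is the shift's spread among the counted steps, not a model's error. With this step's own numbers the rule reads 2.0 kcal/mol plus 3.7 kcal/mol, or 5.7 kcal/mol, and the calculation in the conductor-like model of acetonitrile has 6.3 kcal/mol, and that leaves 0.6 kcal/mol, inside the margin; had nothing been added, 4.3 kcal/mol would lie between the two.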